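Which bonds have to be made and broken in `N#CC[C:6]1=[CH:9][C@H:7](c2ccccc2)[S:3](=O)(=O)[CH2:2]1>>N#CC[C:6](/[CH:9]=[CH:7]/c1ccccc1)=[CH2:2].O=[S:3]=O`? C7-S3 breaks and C2-S3 breaks, and these two are the links that hold S3 in the ring. No pair of atoms that stands apart in the reactant ends up joined in a product. The other changes lie in the carbon chain: C7-C9 rises to a double bond, C6-C2 rises to a double bond, and C9-C6 drops to a single bond.

What does the reactant look like around these atoms? It is a five-membered ring of four carbons and one sulfur, running S3, C2, C6, C9, C7 and back to S3. S3 carries two oxygen atoms, each drawn with a double bond. C2 is a methylene carbon. C6 bears the cyanomethyl group and is double-bonded to C9, which carries one hydrogen. C7 carries one hydrogen and the phenyl group, and it is a stereocentre.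

What comes out at the other end? One molecule becomes two. S3 leaves with both of its oxygen atoms as sulfur dioxide, `O=S=O`. The four ring carbons stay connected as the open-chain diene `C=C(/C=C/c1ccccc1)CC#N`.

What becomes of each carbon in that diene? C2 is now a terminal methylene group, double-bonded to C6. C6 still bears the cyanomethyl group and is singly bonded to C9. C9 and C7 form a double bond, drawn trans, with the phenyl group on C7. C7 is a stereocentre in the reactant; in the diene it is a plain alkene carbon. The phenyl ring and the cyano group keep all their bonds.

How high is the barrier of this step?

Energies are electronic, at B3LYP-D3(BJ)/def2-SVP; the barrier is counted from the minimum at the reactant end of the path; each number in a solvent rests on single points at the gas-phase geometries and is set against the gas phase; 0.5 kcal/mol or less counts as about the same. The calculation gives this step a barrier of 15.5 kcal/mol in the gas phase.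

The conductor-like model raises the barrier by 0.9 kcal/mol in acetonitrile and raises it by 0.5 kcal/mol in toluene: the second counts as about the same as in the gas phase. SMD raises the barrier by 0.8 kcal/mol in acetonitrile and raises it by 0.2 kcal/mol in toluene: the second counts as about the same as in the gas phase. The conductor-like model and SMD lie within 0.5 kcal/mol of each other in the barrier, for each solvent.

By charge is meant the IAO charge. The labelled atoms as drawn are C2, C6, C7, C9 and S3: at them C7-S3 breaks, C2-S3 breaks, C7-C9 rises to a double bond, C6-C2 rises to a double bond, and C9-C6 drops to a single bond. At the transition state the labelled atoms bear 0.55 e less charge, signs aside, than at the reactant end of the path. Take 100 steps computed alike whose labelled atoms bear over 0.10 e less charge, signs aside, at the transition state: acetonitrile in the conductor-like model lowers the barrier in 31 of them, leaves it about the same in 35 and raises it in 34; this step is among the 34 with the higher barrier; in SMD acetonitrile raises this step's barrier. B3LYP-D3(BJ)/def2-SVP puts this step's gas-phase barrier too low: on the same geometries ωB97M-V/def2-TZVP gives 29.1 kcal/mol.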